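`Fc1c(F)c(F)c(-c2cc[n:6]cc2)c(F)c1F.C[C:2](=[O:9])[O:7][OH:1]`

I start with the drawing. The nitrogen N6 stands in a six-membered ring, joined to its two ring carbons and to nothing else. The ring carbon opposite N6 carries a phenyl ring with five fluorines on it. In the other molecule, O1 bears H1 and is joined to O7. O7 is joined to C2, and C2 also carries a methyl group and the double-bonded O9. The reaction as drawn is `Fc1c(F)c(F)c(-c2cc[n:6]cc2)c(F)c1F.C[C:2](=[O:9])[O:7][OH:1]>>Fc1c(F)c(F)c(-c2cc[n+:6]([O-:1])cc2)c(F)c1F.C[C:2]([OH:9])=[O:7]`.

As drawn, from left to right, this step is an oxidation of a pyridine at nitrogen to its N-oxide by a peracid.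

I read the changes off the two sides. N6-O1 forms. O1-O7 breaks. O1-H1 breaks, and H1-O9 forms. C2-O9 drops to a single bond, and O7-C2 rises to a double bond. That makes two bonds formed and two broken. N6 ends with a formal plus charge and O1 with a formal minus charge.

Now the structures behind the energies. The saddle point and the minima on both sides were optimised at B3LYP-D3(BJ)/def2-SVP, and every other level here is a single point on them. Two questions are open. How high is the barrier at each level? How far does that number differ from one level to another?

I take the shifts first. Barriers are counted from the separated molecules; unless something else is named they are given in electronic energy, in the gas phase, at B3LYP-D3(BJ)/def2-SVP. I begin with ωB97X-D/def2-SVP, which has the same basis set and another functional. The calculation shows that going from B3LYP-D3(BJ)/def2-SVP to ωB97X-D/def2-SVP//B3LYP-D3(BJ)/def2-SVP, in electronic energy in the gas phase, raises the barrier, counted from the separated molecules, by 8.6 kcal/mol. Then I take ωB97X-D/def2-TZVP, which has that functional and another basis set. Here, going from B3LYP-D3(BJ)/def2-SVP to ωB97X-D/def2-TZVP//B3LYP-D3(BJ)/def2-SVP, in electronic energy in the gas phase, raises the barrier, counted from the separated molecules, by 10.2 kcal/mol.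

For the heights themselves, in the calculation, keeping the structures of the saddle point and of the minima on both sides as B3LYP-D3(BJ)/def2-SVP gave them, the barrier in electronic energy above the separated molecules in the gas phase is 13.5 kcal/mol at B3LYP-D3(BJ)/def2-SVP, 22.1 kcal/mol at ωB97X-D/def2-SVP and 23.7 kcal/mol at ωB97X-D/def2-TZVP.

One quantity remains: what separates the two sides of the reaction? I write down a reaction energy of -26.7 kcal/mol at B3LYP-D3(BJ)/def2-SVP in the gas phase, in electronic energy, between the separate, relaxed molecules of the two sides. Next comes a reaction energy of -26.3 kcal/mol at ωB97X-D/def2-SVP//B3LYP-D3(BJ)/def2-SVP in the gas phase, in electronic energy, between the separate, relaxed molecules of the two sides. Then comes a reaction energy of -24.9 kcal/mol at ωB97X-D/def2-TZVP//B3LYP-D3(BJ)/def2-SVP in the gas phase, in electronic energy, between the separate, relaxed molecules of the two sides.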